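The forecaster thought of one thing on seeing the structures: a nitrogen molecule would be pushed out of an azo acid. I go through that reasoning, then I check each item.

I read the drawing for myself. The reactant is `C[CH:7](C)/[N:6]=[N:1]\[C:2](=O)O`. N1 and N6 share a double bond. N1 carries the carboxyl carbon C2. N6 carries C7, the carbon with two methyl groups and one hydrogen. The products are `C[CH:7](C)[C:2](=O)O` and `[N:1]#[N:6]`. Between these pictures C7-N6 breaks. C2-N1 breaks too. C7-C2 forms. The four reacting atoms make a ring of four at the saddle point. That much is bookkeeping.

Now the forecaster's argument. The forecaster reasoned that a small cyclic arrangement and two firm carbon-nitrogen bonds should make the barrier costly. It reasoned that the acyl group should weaken the bond from C2 to N1. It reasoned that the branched C7 should stabilise radical or cationic character on that carbon, so that the bond from C7 to N6 could stretch readily. Both features were expected to bring the barrier down from what a plain azoalkane would need. On the lengths, the forecaster expected both carbon-nitrogen bonds to be clearly stretched, with the bond at C7 guessed as the longer of the two. On the look of the transition state, the forecaster argued that the driving force of making dinitrogen should keep it from being late. The forecaster argued as well that the two carbons would need to come near each other, so that the carbon-nitrogen bonds would have to be stretched and the transition state should not be early. Its guess was central.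

I write that down. Now the check.

The RGD1 data set reports no path followed from this saddle point at a DFT level; it assigned the saddle point to this reaction with a trained classifier. The saddle point and the energies are the set's: electronic energies at B3LYP-D3/TZVP in the gas phase, each side as the set optimised it, each molecule on its own. Ours, at B3LYP-D3(BJ)/def2-SVP on the set's geometries, are the bond orders (Wiberg, IAO basis) and the IAO charges.

I take geometry as my opening item. For the bond at the branched carbon, the optimised saddle point has C7-N6 measuring 2.19 Å at the transition state. The forecast of 2.05 Å for C7-N6 is 0.14 Å shorter than the calculated value and counts as a hit. Next, the bond at the carboxyl carbon. Here the structure shows C2-N1 measuring 1.70 Å. On this distance, the forecast of 1.85 Å for C2-N1 is 0.15 Å longer than the calculated value and counts as a hit. I set the two side by side: C2-N1 at the transition state, 1.70 Å, is shorter than C7-N6, 2.19 Å. The new carbon-carbon contact completes the ring, with C7-C2 measuring 2.18 Å at the transition state.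

Lengths done. Bond orders next. I find a bond order of 0.31 for C7-C2, beside a bond order of 2.28 for N1-N6. For the two breaking bonds, the bond order of C2-N1 at the transition state, 0.54, is larger than that of C7-N6, 0.34.

How far has each bond come? C7-N6 has made 65% of its change in bond order at the transition state, and C2-N1 has made 48% of its change in bond order. For the forming bond, C7-C2 has made 32% of its change in bond order. At the transition state, C7-C2 is less advanced than C7-N6. The average is what I want now: the three forming and breaking bonds have made 49% of their change in bond order on average at the transition state. With it comes a synchronicity of 0.83 at the transition state. Where the saddle point sits: the blind forecast that the transition state would be central holds: the transition state is central.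

Energies remain. I take the two that frame the step, then the climb. The step has a reaction energy of -60.5 kcal/mol. For the way back, the calculation gives a reverse barrier above the separate products that comes to 132.3 kcal/mol. The forward climb comes out as a 71.8 kcal/mol barrier above the reactant. As to that height, the blind forecast of 36.0 kcal/mol for the barrier lies 35.8 kcal/mol under the calculated value.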